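Start at the reactant end of the path, with every bond still as drawn: `CO[C:3]1=[N:6][C@H:8](COC(C)=O)[CH2:7]1>>CO[C:3](/[N:6]=[CH:8]\COC(C)=O)=[CH2:7]`. As drawn, from left to right, this step is a four-electron ring opening of a 1-azetine.

Notes to self, reactant side. The molecule `CO[C:3]1=[N:6][C@H:8](COC(C)=O)[CH2:7]1` is a four-membered ring. Walking round it: C3, N6, C8, C7, then back to C3. C3 and N6 share the one double bond of the ring. C3 carries a methoxy group, attached through its oxygen. N6 carries no substituent, and its two neighbours are C3 and C8. C7 is a ring methylene with two hydrogens, joined to C3 and C8. C8 carries one hydrogen and an acetoxymethyl side chain: a methylene joined through oxygen to an acetyl group. C8 is also the one stereocentre of the reactant.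

Now the product side. The molecule `[CH2:7]=[C:3](/[N:6]=[CH:8]\COC(C)=O)OC` is an open chain, with no ring left. Read from the methylene end, the chain runs C7, C3, N6, C8. C7 is now a terminal methylene, double-bonded to C3. C3 still bears the methoxy group and is single-bonded to N6. N6 is double-bonded to C8, and C8 bears its hydrogen and the acetoxymethyl side chain. C8 has three neighbours here, so the stereocentre is gone.

The account of the step, bond by bond. C7-C8 breaks, and this is what opens the ring. C7-C3 rises to a double bond. N6-C8 rises to a double bond. C3-N6 drops to a single bond. Nothing new forms between atoms that were apart in the reactant: three of the four changes are changes of order between neighbours that stay neighbours.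

What sits on the reacting atoms, as drawn: the methoxy group is directly on C3, the acetoxymethyl side chain is directly on C8, at one end of the breaking bond, and C7, at the other end, bears only hydrogens. The ester of the side chain and the methoxy oxygen take no part in the list of changes.

Where along the path does the saddle point of this ring opening lie?

Counted from the minimum at the reactant end of the path, the energies are electronic, at B3LYP-D3(BJ)/def2-SVP in the gas phase; how far a bond has come is measured by the share made of its change in Wiberg bond order from end to end of the path. The step has a barrier of 37.5 kcal/mol and a reaction energy of +5.9 kcal/mol. At the saddle point C7-C8 measures 2.22 Å (bond order 0.51). At the saddle point the breaking bond has come 49% of its way; its class, 284 steps computed alike, has a median of 46%, with eight of ten from 44% to 50%: this step lies at the upper edge of that span, within a point of its end. Of these steps the half with a reaction energy of -6.2 kcal/mol or under has its saddle points at a median of 45%, the other half at 47%: in this class the bonds have come less far at the saddle points of the more downhill steps; this step is of the less downhill half. Its class beside two others computed alike, in the order of their median reaction energies; each gives that median and the median of how far the bonds have come at the saddle points: a 1,3-dipolar cycloaddition of a nitrile ylide to an alkene, 166 steps: -61.9 kcal/mol, 23%; a 6 pi electrocyclic ring closure, 174 steps: -22.7 kcal/mol, 40%; this step's class, 284 steps: -6.2 kcal/mol, 46%. Eight of ten or more of the steps of this step's class keep within 4 points of its median; allow for as much on a next step of the class; less far the more downhill that next step is. At the more reliable ωB97M-V/def2-TZVP the median reaction energy for the 1,3-dipolar cycloaddition of a nitrile ylide to an alkene would be about -70 kcal/mol in place of -61.9 kcal/mol.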